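The first thought on seeing `COC(=O)O[c:7]1[cH:10][cH:6][c:9]([O:11][CH2:13][CH:2]=[CH2:5])[cH:1][cH:3]1>>COC(=O)O[C:7]1=[CH:10][C@H:6]([CH2:5][CH:2]=[CH2:13])[C:9](=[O:11])[CH:1]=[CH:3]1` goes to the ring. The forecaster thought that this benzene ring should not come through the step intact. On the left, O11 sits on C9 and ties the allyl chain to the ring through C13, with C2 and C5 further out along the chain. The carbonate group sits on C7, across the ring from C9. On the right, C6-C5 forms and O11-C13 breaks, and C6 now carries the allyl chain and one hydrogen. C9-O11 rises to a double bond, and C13-C2 rises to a double bond at the far end of the chain. C2-C5 drops to a single bond. Inside the six-membered ring, C6-C9, C9-C1, C6-C10 and C7-C3 are drawn as single bonds on the right, while C10-C7 and C3-C1 are drawn as double bonds.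

The step drawn here, read from left to right, is a Claisen-type [3,3]-sigmatropic rearrangement of an allyl vinyl or allyl aryl ether, sulfide or amine.

The forecaster reasoned that the loss of the benzene ring in the product should push the barrier up. It reasoned that the carbonate group on C7 should be weakly electron-withdrawing, and that it should draw electron density away from C6 and raise the barrier further. The forecaster concluded that both effects should be folded into one estimate of the free energy of activation. The forecaster reasoned that the cost to the ring should move the transition state along the path, and that this should shorten the forming C6-C5 distance somewhat. The forecaster reasoned that O11 should stay conjugated with the ring, and that the cleavage of O11-C13 should therefore trail the formation of C6-C5. The forecaster concluded that the cost to the ring and the shared timing of a concerted shift should balance in a central transition state.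

In the calculation, the level is ωB97M-V/def2-TZVP//B3LYP-D3(BJ)/def2-SVP in the gas phase, the energies are given in free energy (low modes after Grimme, 1 atm) and a barrier is counted from the reactant at its lowest located minimum, unless something else is named. For the step as drawn, the calculation gives a barrier that comes to 38.7 kcal/mol above the reactant at its lowest located minimum, in free energy (low modes after Grimme, 1 atm) at ωB97M-V/def2-TZVP//B3LYP-D3(BJ)/def2-SVP in the gas phase. The blind forecast of 36.0 kcal/mol for the barrier in free energy (low modes after Grimme, 1 atm) above the reactant at its lowest located minimum at ωB97M-V/def2-TZVP//B3LYP-D3(BJ)/def2-SVP in the gas phase lies 2.7 kcal/mol under the calculated value. The computed balance of the step is a reaction energy that comes to 8.0 kcal/mol between the reactant and the product, each at its lowest located minimum, in free energy (low modes after Grimme, 1 atm) at ωB97M-V/def2-TZVP//B3LYP-D3(BJ)/def2-SVP in the gas phase.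

Distances are the next question. The optimised saddle point has C6-C5 measuring 2.20 Å at the transition state, and the path closes with C6-C5 measuring 1.57 Å at the product end of the path. The blind forecast of 2.20 Å for C6-C5 at the transition state is exactly the calculated value and counts as a hit. On the breaking side, the path opens with O11-C13 measuring 1.42 Å at the reactant end of the path and reaches O11-C13 measuring 2.15 Å at the transition state. The forecast of 1.90 Å for O11-C13 is 0.25 Å shorter than the calculated value.

Bond orders take the account from distance to progress: the bond orders are of Wiberg's kind, in the IAO basis and the charges are IAO charges, at B3LYP-D3(BJ)/def2-SVP. The two bonds of the drawn change stand at a bond order of 0.37 for C6-C5 at the transition state and a bond order of 0.28 for O11-C13. Along the allyl chain the saddle point has a bond order of 1.52 for C13-C2 and a bond order of 1.42 for C2-C5. At the oxygen the calculation has a bond order of 1.46 for C9-O11. Around the ring stand a bond order of 1.17 for C6-C9, a bond order of 1.26 for C6-C10 and a bond order of 1.18 for C9-C1. The remaining ring bonds come out as a bond order of 1.53 for C10-C7, a bond order of 1.25 for C7-C3 and a bond order of 1.60 for C3-C1.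

The charges on the atoms of the breaking bond belong here as well. The oxygen carries -0.33 e on O11 at the reactant end of the path and -0.45 e on O11 at the transition state. The other end of that bond carries -0.04 e on C13 at the reactant end of the path and -0.15 e on C13 at the transition state.

How far has each bond come at the saddle point? C6-C5 has made 39% of its change in bond order, and O11-C13 has made 70% of its change in bond order. The blind forecast that the cleavage of O11-C13 would trail the formation of C6-C5 does not hold. Along the path O11-C13 changes before C6-C5, and along the path the bonds change in one stage. The timing of the two bonds comes to a synchronicity of 0.71 at the transition state. On average the two forming and breaking bonds stand at 55% of their change in bond order at the transition state. The blind forecast that the transition state would be central holds: the saddle point is central.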